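Two molecules meet, `O=[N+]([O-])c1cccc([C:4]#[N+:9][O-:3])c1` and `C[C:8]#[CH:5]`, and they can meet in two orientations. The nitrile oxide offers the chain C4, N9, O3, with the nitrophenyl ring on C4. Propyne offers a triple bond between C8, which bears the methyl group, and C5, which bears the hydrogen. On the substituted carbon at carbon path, C4-C8 and O3-C5 form: `O=[N+]([O-])c1cccc([C:4]#[N+:9][O-:3])c1.C[C:8]#[CH:5]>>C[c:8]1[c:4](-c2cccc([N+](=O)[O-])c2)[n:9][o:3][cH:5]1`. On the substituted carbon at oxygen path, the partners swap, and C4-C5 and O3-C8 form: `O=[N+]([O-])c1cccc([C:4]#[N+:9][O-:3])c1.C[C:8]#[CH:5]>>C[c:8]1[o:3][n:9][c:4](-c2cccc([N+](=O)[O-])c2)[cH:5]1`.

Either way two bonds form and a ring of five atoms closes, and the products differ in where the methyl group stands. With C8 bonded to C4, the methyl-bearing ring carbon stands beside the aryl-bearing one. With C8 bonded to O3, it stands beside the ring oxygen. What does each transition state look like, how high does it stand, and what sets the two apart?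

Bond orders are Wiberg bond orders in the IAO basis and charges are IAO charges, at B3LYP-D3(BJ)/def2-SVP. How far have the two new bonds come on each path? Take the substituted carbon at carbon path, where the reacting atoms form a ring of five atoms at the transition state. C4-C8 stands at 22% of its change in bond order at the transition state of the substituted carbon at carbon path, and O3-C5 stands at 19% of its change in bond order.

The substituted carbon at oxygen path brings the other pairs of atoms into contact, and its transition state also holds a ring of five atoms. C4-C5 stands at 21% of its change in bond order at the transition state of the substituted carbon at oxygen path, and O3-C8 stands at 14% of its change in bond order.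

How high does each transition state stand? What follows is electronic energy at ωB97M-V/def2-TZVP on geometries from B3LYP-D3(BJ)/def2-SVP in the gas phase, with each barrier counted from the separated molecules, wherever nothing else is named. Going from the substituted carbon at carbon path to the substituted carbon at oxygen path lowers the barrier in electronic energy above the separated molecules at ωB97M-V/def2-TZVP//B3LYP-D3(BJ)/def2-SVP in the gas phase by 2.5 kcal/mol, from 16.7 kcal/mol to 14.2 kcal/mol. Of the two, the substituted carbon at oxygen path is favoured over the substituted carbon at carbon path, of the paths computed.

What then sets the two transition states apart? One question is where each stands along its path, and here the transition state is early in both paths. Another is the balance between the new bonds on the substituted carbon at carbon path: which of them has come further? In the optimised structure, at the transition state of the substituted carbon at carbon path, C4-C8 and O3-C5 are about equally far along.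

Next come the charges, atom by atom, at the two saddle points. For the carbons of the triple bond, the calculation has C8 with a charge of -0.05 e at the transition state of the substituted carbon at carbon path and C5 with a charge of -0.18 e. On the other path stand C8 with a charge of 0.03 e at the transition state of the substituted carbon at oxygen path and C5 with a charge of -0.26 e. Turning to the nitrile oxide, the computed structures show C4 with a charge of 0.01 e at the transition state of the substituted carbon at carbon path and O3 with a charge of -0.29 e. Beside them stand C4 with a charge of 0.03 e at the transition state of the substituted carbon at oxygen path and O3 with a charge of -0.31 e.

What of the two rings at the end of the paths? The reaction energy in electronic energy between the separate, relaxed molecules of the two sides at ωB97M-V/def2-TZVP//B3LYP-D3(BJ)/def2-SVP in the gas phase on the substituted carbon at carbon path, -83.2 kcal/mol, is higher than that on the substituted carbon at oxygen path, -87.7 kcal/mol.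

A second reading of the two barriers comes from the method behind the geometries: the barrier in electronic energy above the separated molecules at B3LYP-D3(BJ)/def2-SVP in the gas phase on the substituted carbon at carbon path, 12.8 kcal/mol, is higher than that on the substituted carbon at oxygen path, 9.8 kcal/mol.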